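`C/[CH:8]=[CH:1]/[CH:9]=[CH2:5].O=C(C1CC1)[CH:4]=[CH2:2]`

A methyl group sits on C8, one end of the diene `[CH2:5]=[CH:9]/[CH:1]=[CH:8]/C`, and the other end, C5, is a bare methylene. In the partner `[CH2:2]=[CH:4]C(=O)C1CC1`, C4 carries the carbonyl group with its cyclopropane ring, and its neighbour C2 is again a bare methylene. The step as drawn is `C/[CH:8]=[CH:1]/[CH:9]=[CH2:5].O=C(C1CC1)[CH:4]=[CH2:2]>>C[C@@H:8]1[CH:1]=[CH:9][CH2:5][C@H:4](C(=O)C2CC2)[CH2:2]1`. As drawn, from left to right, this step is a Diels-Alder reaction.

Two new bonds form, C5-C4 and C8-C2, so a six-membered ring closes in the product, with the methyl group on C8 and the carbonyl group on C4. Within that drawn ring, C9-C1 rises to a double bond. C5-C9, C1-C8 and C4-C2 each drop to a single bond.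

The saddle point and the minima on both sides were optimised at B3LYP-D3(BJ)/def2-SVP, and every other level here is a single point on those geometries. At the saddle point the reacting atoms form a ring of six atoms, and the shape is endo and s-cis, with the oxygen of the carbonyl group on the same side of its bond to C4 as the double bond C4-C2. For a chemist planning this reaction, the open questions are plain. How high is the barrier at the geometry's own level? How far does that number differ at B3LYP/def2-SVP and at M06-2X/def2-TZVP?

For the energies that follow, unless something else is named, barriers are counted from the separated molecules and given in electronic energy, in the gas phase, at B3LYP-D3(BJ)/def2-SVP. Begin with the shifts. With the basis set kept, in electronic energy in the gas phase, the change from B3LYP-D3(BJ)/def2-SVP to B3LYP/def2-SVP//B3LYP-D3(BJ)/def2-SVP raises the barrier, counted from the separated molecules, by 11.1 kcal/mol. With another functional and another basis set, in electronic energy in the gas phase, the change from B3LYP-D3(BJ)/def2-SVP to M06-2X/def2-TZVP//B3LYP-D3(BJ)/def2-SVP raises the barrier, counted from the separated molecules, by 5.2 kcal/mol. As for the barriers themselves, with the saddle point and the minima on both sides kept as optimised at B3LYP-D3(BJ)/def2-SVP, the barrier in electronic energy above the separated molecules in the gas phase comes to 9.2 kcal/mol at B3LYP-D3(BJ)/def2-SVP, 20.3 kcal/mol at B3LYP/def2-SVP and 14.4 kcal/mol at M06-2X/def2-TZVP.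

That leaves the two ends of the step, the separate starting molecules and the finished ring. The step comes with a reaction energy of -43.5 kcal/mol in electronic energy between the separate, relaxed molecules of the two sides at B3LYP-D3(BJ)/def2-SVP in the gas phase. Next stands a reaction energy of -35.2 kcal/mol in electronic energy between the separate, relaxed molecules of the two sides at B3LYP/def2-SVP//B3LYP-D3(BJ)/def2-SVP in the gas phase. The third figure is a reaction energy of -43.7 kcal/mol in electronic energy between the separate, relaxed molecules of the two sides at M06-2X/def2-TZVP//B3LYP-D3(BJ)/def2-SVP in the gas phase.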